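Exam question: follow the step `c1coc([C:6]#[CH:1])c1.C[BH:8]C>>C[B:8](C)/[CH:1]=[CH:6]/c1ccco1` from its reactant end to its product end, bond by bond.

C1-B8 and C6-H8 form, and B8-H8 breaks. In `[CH:1]#[C:6]c1ccco1` the terminal carbon C1 of the triple bond carries one hydrogen, and C6 carries the furan ring. The ring has five atoms, one of them oxygen, and is drawn alike on both sides of the arrow. In `C[BH:8]C` the boron B8 has three neighbours: two methyl groups and H8. In `C[B:8](C)/[CH:1]=[CH:6]/c1ccco1` B8 again has three neighbours, the two methyl groups and C1, and the former H8 is bonded to C6, which keeps the furan ring. C1-C6 is drawn triple on the left and double on the right, with B8 and H8 on the same side of it. The step drawn here, read from left to right, is a hydroboration of an alkyne by a free monomeric borane, boron and hydrogen adding to one side over four centres.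

Throughout, barriers are counted from the complex of the two partners; unless something else is named they are given in electronic energy, in the gas phase, at B3LYP-D3(BJ)/def2-SVP. Here by bond order is meant the Wiberg bond order in the IAO basis, by charge the IAO charge.

The atoms to look at along the path are C1, C6, B8 and H8. 2% into the stretch of the path in which the bonds change, the electronic energy at B3LYP-D3(BJ)/def2-SVP in the gas phase stands at 2.8 kcal/mol above the complex of the two partners; C1-B8 is 2.26 Å long (bond order 0.19), C6-H8 is 2.50 Å long (0.00), B8-H8 is 1.21 Å long (0.95).

How high is the barrier? The calculation arrives at a barrier in electronic energy above the complex of the two partners at B3LYP-D3(BJ)/def2-SVP in the gas phase that comes to 6.9 kcal/mol. Beside it stands a barrier in electronic energy above the complex of the two partners at ωB97M-V/def2-TZVP//B3LYP-D3(BJ)/def2-SVP in the gas phase that comes to 7.8 kcal/mol.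

Where does the transition state lie? The transition state lies at 38% of the stretch of the path in which the bonds change. What lengths and bond orders do C1-B8, C6-H8 and B8-H8 have there? 38% into the stretch of the path in which the bonds change, the electronic energy at B3LYP-D3(BJ)/def2-SVP in the gas phase stands at 6.9 kcal/mol above the complex of the two partners; C1-B8 is 1.72 Å long (bond order 0.62), C6-H8 is 1.87 Å long (0.12), B8-H8 is 1.26 Å long (0.75). How does the transition state rate by the progress of its bonds? Judged by how far the bond changes have come at the transition state, 31% on average (under 40% early, over 60% late), the transition state is early; the per cent of the stretch says where it lies on the way, which is another measure.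

Which of the two new bonds has come further at the transition state? At the transition state, C6-H8 is less advanced than C1-B8. And how does C1-B8 compare with the breaking bond B8-H8 there? C1-B8 is further along than B8-H8 at the transition state.

Do the bonds change together or one after the other? Along the path C6-H8 lags behind C1-B8, and along the path B8-H8 lags behind C1-B8. At what point of the stretch is each bond half changed? C1-B8 is half changed at 34% of the stretch of the path in which the bonds change; C6-H8 is half changed at 52% of that stretch; B8-H8 is half changed at 50% of that stretch. The path has a single stage.

The atoms to look at next are H8, B8 and C6. 76% into the stretch of the path in which the bonds change, the electronic energy at B3LYP-D3(BJ)/def2-SVP in the gas phase stands at 18.9 kcal/mol below the complex of the two partners; C1-B8 is 1.58 Å long (bond order 0.94), C6-H8 is 1.13 Å long (0.80), B8-H8 is 1.81 Å long (0.10). At 76% of that stretch the path is not yet at its end: the energy there lies 35.1 kcal/mol above the minimum at the product end of the path. The step comes out with a -54.0 kcal/mol reaction energy in electronic energy between the minima at the two ends of the path at B3LYP-D3(BJ)/def2-SVP in the gas phase.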